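As drawn in `Fc1ccc([C:5]#[N+:2][CH2-:8])cc1.COB(OC)[C:9]#[CH:4]>>COB(OC)[C:9]1=[CH:4][C:5](c2ccc(F)cc2)=[N:2][CH2:8]1`, the reacting atoms of the ylide `[CH2-:8][N+:2]#[C:5]c1ccc(F)cc1` are C5, which bears a fluorophenyl ring, and C8, a methylene end with the formal negative charge beside the formally positive N2. The reacting atoms of the alkyne are C4, which bears hydrogen, and C9, which bears the group that varies. The new bonds are C5-C4 and C8-C9, and the triple bonds between C4 and C9 and between C5 and N2 are drawn as double bonds in the product `COB(OC)[C:9]1=[CH:4][C:5](c2ccc(F)cc2)=[N:2][CH2:8]1`. That product holds a five-membered ring. The dimethoxyboryl member, `[CH:4]#[C:9]B(OC)OC`, has a boron atom with two methoxy groups directly on C9. The methoxymethyl member, `[CH:4]#[C:9]COC`, has a saturated carbon on C9, with the ether oxygen on that carbon. The change thus sits on an atom that gains a bond.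

The forecaster judged the ylide to be an electron-rich dipole. It reasoned that the filled orbital of the dipole would interact with the empty pi orbital of the alkyne. The forecaster thought that a group pulling that empty orbital down should reduce the barrier. The methoxymethyl group would act as a weakly inductive saturated group out of conjugation with the triple bond. The forecaster expected boron to conjugate its empty p orbital with the triple bond. It reasoned that this would lower the empty pi level of the alkyne. The two methoxy groups would blunt that effect by donating into boron. The forecaster concluded that the dimethoxyboryl member should have the lower barrier, with a gap tempered by those methoxy groups.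

Unless something else is named, an energy here is an electronic energy at ωB97M-V/def2-TZVP on geometries from B3LYP-D3(BJ)/def2-SVP in the gas phase and a barrier is counted from the separated molecules. The blind forecast that the dimethoxyboryl member would have the lower barrier holds: the barrier in electronic energy above the separated molecules at ωB97M-V/def2-TZVP//B3LYP-D3(BJ)/def2-SVP in the gas phase for the dimethoxyboryl member, 3.4 kcal/mol, is lower than that for the methoxymethyl member, 7.2 kcal/mol. As for the size of the gap, the blind forecast of 3.0 kcal/mol for the gap by which the dimethoxyboryl member would lie below the other, both barriers taken in electronic energy above the separated molecules at ωB97M-V/def2-TZVP//B3LYP-D3(BJ)/def2-SVP in the gas phase, came out 0.8 kcal/mol too small, which counts as a hit. Going from the methoxymethyl group to the dimethoxyboryl group on C9, the barrier in electronic energy above the separated molecules at ωB97M-V/def2-TZVP//B3LYP-D3(BJ)/def2-SVP in the gas phase of the dimethoxyboryl member lies 3.8 kcal/mol below that of the methoxymethyl member.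

Turning to the transition states, charges are IAO charges and bond orders are Wiberg bond orders in the IAO basis, at B3LYP-D3(BJ)/def2-SVP. The transition state is early in both members. The group that varies stands on C9, and the bond to ask about next is C8-C9. Here C8-C9 at the transition state of the methoxymethyl member, 2.55 Å, is shorter than that bond at the transition state of the dimethoxyboryl member, 2.75 Å. At the other end of the alkyne, C5-C4 at the transition state of the methoxymethyl member, 2.43 Å, is longer than that bond at the transition state of the dimethoxyboryl member, 2.32 Å. Within the methoxymethyl member, C5-C4 at the transition state of the methoxymethyl member, 2.43 Å, is shorter than C8-C9, 2.55 Å, and C5-C4 and C8-C9 are about equally far along at the transition state of the methoxymethyl member. The boryl partner shows its own pair of distances: C8-C9 at the transition state of the dimethoxyboryl member, 2.75 Å, is longer than C5-C4, 2.32 Å. On the alkyne carbons, the charge on C9 at the transition state of the methoxymethyl member, -0.09 e, is more positive than that at the transition state of the dimethoxyboryl member, -0.19 e, and the charge on C4 at the transition state of the methoxymethyl member, -0.24 e, is more negative than that at the transition state of the dimethoxyboryl member, -0.20 e. On the ylide side, the two members are about the same in the charge on C5 and the charge on C8, all at the transition state. At the end of the step, the reaction energy in electronic energy between the separate, relaxed molecules of the two sides at ωB97M-V/def2-TZVP//B3LYP-D3(BJ)/def2-SVP in the gas phase for the methoxymethyl member, -97.7 kcal/mol, is lower than that for the dimethoxyboryl member, -91.5 kcal/mol. How does the C8-C9 distance at the transition state go with the barrier in this pair?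

In this pair the lower barrier in electronic energy above the separated molecules at ωB97M-V/def2-TZVP//B3LYP-D3(BJ)/def2-SVP in the gas phase goes with the longer C8-C9 distance at the transition state.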